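On seeing the two structures, the forecaster thought of a ring being tied across itself. That much can be read from the drawing. The reactant `C[c:9]1[c:2](O)[cH:1][nH][c:3]1N` is a five-membered ring in which C1 and C3 both sit next to the ring nitrogen. C3 carries the amino group, C2 the hydroxyl group and C9 the methyl group. In the product `C[C:9]1=[C:2](O)[CH:1]2N[C:3]12N` the bond C3-C1 forms. The nitrogen, C1 and C3 then make a three-membered ring, which shares the C3-C1 edge with a four-membered ring built from C1, C2, C9 and C3.

What would somebody with only these drawings say about the cost? The forecaster reasoned that the delocalised stabilisation of the five-membered ring would be given up entirely. It reasoned that two small fused rings would have to be paid for in the same move. The product was therefore expected to stand high above the reactant, and the barrier was expected to lie close to that reaction energy. The forecaster thought that the amino and hydroxyl groups would stabilise the reactant somewhat, so it guessed on the upper side of its range. From the same argument the forecaster inferred that the transition state would look like the product. The distance between C1 and C3 should then have closed noticeably from its value across the intact ring.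

Each of these claims needs its own number. Where do the two carbons stand at the saddle point? The calculation gives C3-C1 at 1.89 Å at the transition state, and at the far end of the path it gives C3-C1 at 1.49 Å at the product end of the path. A distance alone leaves open how much bonding is present. For that question a convention has to be fixed: charges are IAO charges and bond orders are Wiberg bond orders in the IAO basis, at B3LYP-D3(BJ)/def2-SVP. The calculation then gives C3-C1 with a bond order of 0.44 at the transition state, and C3-C1 has made 39% of its change in bond order.

What of the rest of the carbon frame? In the four-membered part the calculation finds C2-C1 with a bond order of 1.12, C2-C9 with a bond order of 1.54 and C3-C9 with a bond order of 0.95. Does charge move between the two carbons that join? The starting ring has C1 with a charge of -0.17 e at the reactant end of the path and C3 with a charge of 0.13 e. The saddle point has C1 with a charge of -0.28 e at the transition state and C3 with a charge of 0.33 e. As for the course of the path, the path has a single stage.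

Now the energies, and again a convention is needed beforehand: what follows is electronic energy at ωB97M-V/def2-TZVP on geometries from B3LYP-D3(BJ)/def2-SVP in the gas phase wherever nothing else is named, with each barrier counted from the minimum at the reactant end of the path. How high does the product lie? The calculation gives a reaction energy of 66.1 kcal/mol in electronic energy between the minima at the two ends of the path at ωB97M-V/def2-TZVP//B3LYP-D3(BJ)/def2-SVP in the gas phase. How high is the saddle point, and how much does the answer depend on the method? In the calculation, the same saddle point gives a barrier in electronic energy above the minimum at the reactant end of the path in the gas phase of 86.7 kcal/mol at B3LYP-D3(BJ)/def2-SVP, 85.4 kcal/mol at M06-2X/def2-TZVP and 84.2 kcal/mol at ωB97M-V/def2-TZVP. At this last level the barrier lies further above the reaction energy than the forecaster expected.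

That leaves the three guesses, taken one at a time. On the distance between the joining carbons, the blind forecast of 1.95 Å for C3-C1 at the transition state came out 0.06 Å too long, which counts as a hit. On the character of the saddle point, the blind forecast that the transition state would be late does not hold: the transition state is early. On the height of the climb, the blind forecast of 70.0 kcal/mol for the barrier in electronic energy above the minimum at the reactant end of the path at ωB97M-V/def2-TZVP//B3LYP-D3(BJ)/def2-SVP in the gas phase came out 14.2 kcal/mol too low.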